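Trust nothing that cannot be read off the drawing, and begin at the reactant end of the path, where the two partners are separate molecules and each carries the bonds drawn for it: `C[CH:9]=[N+:7]=[N-:4].Fc1ccc([C:6](c2ccccc2)=[S:8])cc1>>C[C@H:9]1[N:7]=[N:4][C@@:6](c2ccccc2)(c2ccc(F)cc2)[S:8]1`.

In the diazo compound C9 bears a methyl group and one hydrogen and is double-bonded to N7, and N7 is double-bonded to the terminal N4. The formal positive charge stands on N7, the formal negative charge on N4. In the thiocarbonyl compound C6 is double-bonded to S8 and carries a phenyl ring and another phenyl ring with fluorine at its para position.

The right side of the drawing shows a ring of five atoms, in the sequence C9, N7, N4, C6, S8, and it asks for two new bonds. C9-S8 forms. N4-C6 forms. C9-N7 drops to a single bond, and S8-C6 drops to a single bond. The formal charges on N7 and N4 are gone on that side. C9 and C6 each hold four different groups there, and the drawing fixes the configuration at both atoms.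

As drawn, from left to right, this step is a 1,3-dipolar cycloaddition of a diazo compound to a thiocarbonyl group. The other way round in which these two partners could join is not computed here, so this calculation says nothing on which way round is preferred.

A drawing holds no energy and no distance, and a sceptic wants to know what each number means ahead of reading it. One convention covers all the energies: barriers are counted from the complex of the two partners; unless something else is named they are given in electronic energy, in the gas phase, at B3LYP-D3(BJ)/def2-SVP. For the bonds, the bond orders are of Wiberg's kind, in the IAO basis and the charges are IAO charges.

Are C9 and S8 within bonding distance at the opening of the stretch, and how far apart are N4 and C6? 1% into the stretch of the path in which the bonds change, the electronic energy at B3LYP-D3(BJ)/def2-SVP in the gas phase stands at 1.8 kcal/mol above the complex of the two partners; C9-S8 is 2.93 Å long (bond order 0.06), N4-C6 is 2.80 Å long (0.05).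

Where on the path does the top stand? The transition state lies at 45% of the stretch of the path in which the bonds change.

How high is that top, and does the figure survive a check at a second level? The calculation gives a barrier of 7.4 kcal/mol in electronic energy above the complex of the two partners at B3LYP-D3(BJ)/def2-SVP in the gas phase. Beside it stands a barrier of 8.0 kcal/mol in electronic energy above the complex of the two partners at ωB97M-V/def2-TZVP//B3LYP-D3(BJ)/def2-SVP in the gas phase.

How long are C9-S8 and N4-C6 at that top, and what bond orders do they carry there? 45% into the stretch of the path in which the bonds change, the electronic energy at B3LYP-D3(BJ)/def2-SVP in the gas phase stands at 7.4 kcal/mol above the complex of the two partners; C9-S8 is 2.38 Å long (bond order 0.37), N4-C6 is 2.34 Å long (0.26).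

What does an average over the two forming bonds make of that top: early or late? The two forming bonds have made 33% of their change in bond order at the transition state, on average: by that measure (under 40% early, over 60% late) it is early; where it lies on the way, in per cent of the stretch, is another measure.

The path has a single stage.

How long are C9-S8 and N4-C6 in the closing part of the stretch, and what bond orders can they claim by then? 97% into the stretch of the path in which the bonds change, the electronic energy at B3LYP-D3(BJ)/def2-SVP in the gas phase stands at 12.0 kcal/mol below the complex of the two partners; C9-S8 is 1.88 Å long (bond order 0.93), N4-C6 is 1.64 Å long (0.84).

The point at 97% of that stretch is not the path's end: its energy stands 5.1 kcal/mol above the minimum at the product end of the path. For the step as a whole, the calculation has a reaction energy in electronic energy between the minima at the two ends of the path at B3LYP-D3(BJ)/def2-SVP in the gas phase that comes to -17.1 kcal/mol. For steps of this kind the more reliable ωB97M-V/def2-TZVP puts the reaction energy about 8 kcal/mol lower than B3LYP-D3(BJ)/def2-SVP does, which would make it about -25 kcal/mol for this step.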